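The forecaster could see the two drawn reactants, the drawn product and the list of the bonds that change; it could see no energy, no length and no bond order. The reaction is `O[CH:6]=[CH2:5].O=[C:1]=[N:3][CH3:8]>>O=[C:1]1[N:3]([CH:6](O)[CH3:5])[CH2:8]1`. In the naming used below, partner A is `[CH3:8][N:3]=[C:1]=O`, which bears C1, H8, N3 and C8, and partner B is `[CH2:5]=[CH:6]O`, which bears C5 and C6. Read off the structures, the hydrogen H8 leaves the methyl carbon, so that C8-H8 breaks, and it goes to the terminal carbon of the alkene, where C5-H8 forms. The carbon that bears the hydroxyl group is joined to the nitrogen, a new bond C6-N3. The carbon that gave up its hydrogen is then joined to the carbonyl carbon, and C8-C1 closes a ring. In the drawn product `[CH3:5][CH:6](O)[N:3]1[CH2:8][C:1]1=O` this ring has three members: one nitrogen, one methylene carbon and the carbonyl carbon. The double bond C6-C5 drops to a single bond, and N3-C1 drops to a single bond as well.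

From these structures the forecaster reasoned that several things should make the barrier very high. It reasoned that the hydrogen on an ordinary methyl group should cost a great deal to pull away. It argued, mistakenly, that the hydroxyl-bearing carbon would sooner attack the central carbon of the cumulene than its nitrogen, so that the bond to nitrogen should run against the natural polarity; in fact the enol's nucleophilic carbon is the terminal one, C5, and a bond from C6 to nitrogen matches the natural polarity. The forecaster thought that the small ring of the product would be costly to close, and it expected only weak help from the hydroxyl group. The forecaster concluded that a step with so costly a product should have a transition state that looks like the product. It expected the bond from carbon to nitrogen to be fairly short there already, and it expected the ring-closing bond between the two carbons to form last and still to be stretched.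

The geometry comes before the energy. At the saddle point the reacting atoms form a ring of six atoms, and the optimised structure has a single imaginary frequency of 622i cm-1. The new bond to nitrogen appears as C6-N3 measuring 1.87 Å at the transition state, against C6-N3 measuring 1.46 Å at the product end of the path. The blind forecast of 1.85 Å for C6-N3 at the transition state is 0.02 Å shorter than the calculated value and counts as a hit. The ring closure is found as C8-C1 measuring 2.25 Å, to be set beside C8-C1 measuring 1.48 Å at the product end of the path. For this contact, the blind forecast of 2.05 Å for C8-C1 at the transition state is 0.20 Å shorter than the calculated value. The travelling hydrogen is described by C8-H8 measuring 1.69 Å and C5-H8 measuring 1.22 Å.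

How far each bond has come is a question of bond orders; the bond orders are of Wiberg's kind, in the IAO basis and the charges are IAO charges, at B3LYP-D3(BJ)/def2-SVP. On the side of the hydrogen transfer, C8-H8 has made 72% of its change in bond order at the transition state, and C5-H8 has made 71% of its change in bond order. For the two bonds between heavy atoms, C6-N3 has made 49% of its change in bond order, while C8-C1 has made 20% of its change in bond order. As to the sequence of the ring closure, along the path C6-N3 changes before C8-C1, and along the path C8-C1 lags behind C8-H8. Over all of them, the four forming and breaking bonds have made 53% of their change in bond order on average at the transition state. On the position of the saddle point, the blind forecast that the transition state would be late does not hold: the transition state is central.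

The remaining question is the height of the climb. As a convention, energies are given in electronic energy at ωB97M-V/def2-TZVP//B3LYP-D3(BJ)/def2-SVP in the gas phase, unless something else is named, and a barrier is counted from the complex of the two partners. Splitting the saddle point into its two distorted partners tells where the energy goes: the 69.6 kcal/mol of electronic energy to distort partner A, the 25.0 kcal/mol of electronic energy to distort partner B and the electronic interaction energy of -38.6 kcal/mol between them add up to the barrier of 56.0 kcal/mol in electronic energy above the separated molecules at B3LYP-D3(BJ)/def2-SVP in the gas phase. The two ends of the path are separated by a 15.9 kcal/mol reaction energy in electronic energy between the minima at the two ends of the path at ωB97M-V/def2-TZVP//B3LYP-D3(BJ)/def2-SVP in the gas phase. From the complex, the calculation gives a 68.1 kcal/mol barrier in electronic energy above the complex of the two partners at ωB97M-V/def2-TZVP//B3LYP-D3(BJ)/def2-SVP in the gas phase. The blind forecast of 72.0 kcal/mol for the barrier in electronic energy above the complex of the two partners at ωB97M-V/def2-TZVP//B3LYP-D3(BJ)/def2-SVP in the gas phase lies 3.9 kcal/mol over the calculated value.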